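In `C[CH3:1].O=[C:6]=[N:7]O>>C[CH2:1][C:6](=O)[NH:7]O`, two bonds have to be made, C1-C6 and H1-N7, and one has to be broken, C1-H1. A class here gathers steps in which the same bonds change; in this step a carbon-carbon bond forms, a hydrogen-nitrogen bond forms, a carbon-hydrogen bond breaks and a carbon-nitrogen double bond becomes a single bond; its fellow members are steps that start from two molecules, from a public data set, recomputed here. The class takes in which changing bonds share an atom and leaves out all else in a structure; in size the members go up to 10 non-hydrogen atoms. One molecule is ethane, `C[CH3:1]`, two methyl groups joined by a carbon-carbon single bond. C1 is one of these methyl carbons, and it bears H1 and two further hydrogens beside its bond to the other methyl carbon. The other molecule is hydroxy isocyanate, `O=[C:6]=[N:7]O`, an open chain of four heavy atoms. C6 stands in the middle of a cumulated pair of double bonds, one to its oxygen and one to N7, and it bears no hydrogen. N7 bears a hydroxyl group as its only other substituent, and no hydrogen. H1 passes from C1 to N7 in the same step in which C1 attaches to C6, and N7-C6 drops to a single bond. At the saddle point the reacting atoms C1, C6, N7 and H1 form a ring of four atoms. The product is the hydroxamic acid `C[CH2:1][C:6](=O)[NH:7]O`: C6 is now a carbonyl carbon bearing the ethyl group, and N7 bears the former H1 beside its hydroxyl group. Gas phase, electronic energies, barriers from the separated molecules; the geometries come from B3LYP-D3(BJ)/def2-SVP. The barrier of this step: 52.1 kcal/mol at B3LYP-D3(BJ)/def2-SVP; 53.9 kcal/mol at ωB97M-V/def2-TZVP; the move, +1.8 kcal/mol. Its class, 76 steps computed alike, has a median of +3.7 kcal/mol for that change, with eight of ten from +1.5 kcal/mol to +6.8 kcal/mol: this step lies inside that span. For a next step computed alike expect the barrier at ωB97M-V/def2-TZVP within 3.1 kcal/mol of its barrier at B3LYP-D3(BJ)/def2-SVP plus the class's median: in the class itself that held for eight of ten or more of the steps. With nothing added this step's barriers at B3LYP-D3(BJ)/def2-SVP and at ωB97M-V/def2-TZVP lie 1.8 kcal/mol apart; adding the median gives 55.8 kcal/mol and leaves 1.9 kcal/mol: within the allowance; here the barrier at B3LYP-D3(BJ)/def2-SVP taken as it is lies nearer than the sum. The 76 steps counted include this step.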